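What happens, bond by bond, in this step: `COc1ccc([C:6](=[CH2:9])[CH2:7][O:4][C:2](C)=[S:3])cc1>>COc1ccc([C:6]([CH2:9][S:3][C:2](C)=[O:4])=[CH2:7])cc1`?

Let us begin with what the drawing shows. C2 carries a methyl group, a double bond to S3 and a single bond to O4. O4 is joined to the methylene carbon C7, and C7 sits on C6. C6 bears an aryl ring with a para methoxy group, and it also has a double bond to the terminal methylene carbon C9. On the right-hand side S3 sits on C9, O4 is doubly bonded to C2, and the double bond from C6 runs to C7. So S3-C9 forms and O4-C7 breaks. In the same step, C2-O4 rises to a double bond, S3-C2 drops to a single bond, C7-C6 rises to a double bond and C6-C9 drops to a single bond. The step drawn here, read from left to right, is a concerted [3,3] rearrangement of an O-allylic thiono compound to the S-allylic thiolo compound.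

Now, what would one expect from these structures alone? The forecaster reasoned that a thiocarbonyl turning into a carbonyl would give the step a strong driving force. It concluded that the transition state should come early. The forecaster reasoned that O4-C7 would change before S3-C9, since the oxygen would become part of an emerging carbonyl while the sulfur would have to reach over a longer distance. The forecaster expected the aryl group on C6 to ease the loss of O4-C7 and to bring the barrier down somewhat. A favourable chair should help as well. The forecaster argued that a step of this kind should pass through a single transition state with no intermediate, so the path would run in one stage.

With those expectations in mind, let us turn to the calculation. The level is B3LYP-D3(BJ)/def2-SVP in the gas phase and the energies are given in electronic energy, unless something else is named; a barrier is counted from the minimum at the reactant end of the path. Bond orders are Wiberg bond orders in the IAO basis and charges are IAO charges. At the saddle point the reacting atoms form a ring of six atoms, and its shape is a chair.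

Where does the transition state lie? The transition state lies at 32% of the stretch of the path in which the bonds change. Look now at S3-C9 and O4-C7 in that structure. 32% into the stretch of the path in which the bonds change, the electronic energy at B3LYP-D3(BJ)/def2-SVP in the gas phase stands at 29.2 kcal/mol above the minimum at the reactant end of the path; S3-C9 is 2.59 Å long (bond order 0.29), O4-C7 is 1.90 Å long (0.43).

How far have the two bonds come there? At the transition state, S3-C9 is less advanced than O4-C7. The blind forecast that the transition state would be early does not hold: judged by how far the bond changes have come at the transition state, 40% on average (under 40% early, over 60% late), the transition state is central; the per cent of the stretch says where it lies on the way, which is another measure.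

How high is the climb? The climb comes out as a barrier of 32.8 kcal/mol in electronic energy above the minimum at the reactant end of the path at ωB97M-V/def2-TZVP//B3LYP-D3(BJ)/def2-SVP in the gas phase. Beside it stands a barrier of 29.2 kcal/mol in electronic energy above the minimum at the reactant end of the path at B3LYP-D3(BJ)/def2-SVP in the gas phase. The blind forecast of 24.0 kcal/mol for the barrier in electronic energy above the minimum at the reactant end of the path at B3LYP-D3(BJ)/def2-SVP in the gas phase was 5.2 kcal/mol too low.

Do S3-C9 and O4-C7 change together or one after the other? O4-C7 reaches half of its change at 31% of the stretch of the path in which the bonds change. S3-C9 reaches half of its change at 48% of that stretch. As to the sequence, the blind forecast that O4-C7 would change before S3-C9 along the path has the numbers leaning in its favour: they put O4-C7 ahead, though not by enough on every measure for a firm call.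

And how many stages does the path have? The forecast that the path would run in one stage holds: the path has a single stage.

Let us look at S3-C9 and O4-C7 once more, at the close of the stretch. 100% into the stretch of the path in which the bonds change, the electronic energy at B3LYP-D3(BJ)/def2-SVP in the gas phase stands at 5.4 kcal/mol above the minimum at the reactant end of the path; S3-C9 is 1.94 Å long (bond order 0.90), O4-C7 is 2.56 Å long (0.02). At 100% of that stretch the path is not yet at its end: the energy there lies 17.1 kcal/mol above the minimum at the product end of the path. The calculation gives a reaction energy in electronic energy between the minima at the two ends of the path at B3LYP-D3(BJ)/def2-SVP in the gas phase that comes to -11.7 kcal/mol.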